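Look at what sits on the reacting carbons in `CC[CH:8]=[N+:2]=[N-:4].C[C:9](C)=[CH2:6]>>CC[C@@H:8]1[N:2]=[N:4][C:9](C)(C)[CH2:6]1`: C8 carries an ethyl group and one hydrogen, C9 carries two methyl groups, and C6 is a bare methylene end. The step drawn here, read from left to right, is a 1,3-dipolar cycloaddition of a diazo compound to an alkene. On the left stand two molecules. In the diazo compound, C8 is double-bonded to N2 and N2 is double-bonded to N4, with a formal plus charge on N2 and a formal minus charge on N4. The alkene has its double bond between C6 and C9. On the right stands one molecule, a ring of five atoms that runs C8, N2, N4, C9, C6, with a double bond between the two nitrogens. C8-C6 is a new bond, joining the ethyl-bearing carbon to the methylene end. N4-C9 is the other new bond, joining the end nitrogen to the dimethyl carbon. C8-N2 drops to a single bond, and C6-C9 drops to a single bond. The formal charges on N2 and N4 are gone from the product, where C8 is drawn as a stereocentre. The two levels differ in how the energy is computed, not in the structures: the geometries are those of B3LYP-D3(BJ)/def2-SVP; all energies are electronic energies in the gas phase; by reaction energy is meant the difference between the separate, relaxed molecules of the two sides. This step's reaction energy reads -29.5 kcal/mol at B3LYP/def2-SVP and -36.4 kcal/mol at B3LYP-D3(BJ)/def2-SVP; that is a shift of -6.9 kcal/mol. For this class (719 counted steps), the same change of level shifts the reaction energy by -7.8 kcal/mol in the median, by -9.7 kcal/mol to -6.3 kcal/mol in eight of ten; this step is among those counted and lies inside that span. As to a further step of the class, the class's rule gives that step's reaction energy at B3LYP-D3(BJ)/def2-SVP as the one at B3LYP/def2-SVP less 7.8 kcal/mol; 1.9 kcal/mol is the margin, that span's farthest reach from its median; such a margin covers the move from one level to the other and says nothing of the error left at the second. Applied to this step, the rule turns -29.5 kcal/mol into -37.3 kcal/mol (less 7.8 kcal/mol); the calculation at B3LYP-D3(BJ)/def2-SVP has -36.4 kcal/mol, a gap of 0.9 kcal/mol, inside the margin.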